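`Clc1ccc([C:2](=[O:6])[SiH3:1])cc1>>Clc1ccc([C:2][O:6][SiH3:1])cc1`

`c1coc([C:2](=[O:6])[SiH3:1])n1>>c1coc([C:2][O:6][SiH3:1])n1`

One class holds both reactions shown: taken from left to right as drawn, either one is a 1,2-shift of silicon from carbon to oxygen in an acylsilane.

The single change between the two structures is the ring group on C2. The 4-chlorophenyl member carries a six-membered carbon ring with chlorine on the ring carbon opposite the point of attachment. The oxazol-2-yl member carries a five-membered ring holding one nitrogen and one oxygen, joined to C2 through the ring carbon that lies between those two ring atoms. On the left-hand side of each reaction, C2 is bonded to the ring group, to Si1 by a single bond and to O6 by a double bond. On the right-hand side of each, O6 stands between C2 and Si1, and C2 has two bonds, one to the ring group and one to O6. For both members the bond Si1-O6 is new on the right-hand side, and Si1-C2 is lost. C2-O6 drops to a single bond. The ring group sits directly on C2, an atom whose bonds change, on both sides of both reactions. Its attachment carbon stands two bonds from O6 on both sides, two bonds from Si1 on the left-hand side and three on the right-hand side.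

The same structures, those optimised at B3LYP-D3(BJ)/def2-SVP, are used at both levels; the reaction energies compared are electronic ones, for the gas phase; two reaction energies within 1.0 kcal/mol of each other are too close to call; otherwise the more negative one is named as the lower; both reaction energies are defined alike: the difference between the reactant and the product, each at its lowest located minimum, with the left-hand side subtracted.

At B3LYP/def2-SVP the reaction energy of the 4-chlorophenyl member is 30.8 kcal/mol and that of the oxazol-2-yl member 33.3 kcal/mol: a difference of 2.5 kcal/mol, and the 4-chlorophenyl member lies lower.

The 4-chlorophenyl member has a reaction energy of 32.4 kcal/mol at B3LYP-D3(BJ)/def2-SVP, the oxazol-2-yl member one of 34.6 kcal/mol: the 4-chlorophenyl member is lower in reaction energy by 2.2 kcal/mol.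

Subtracting the 4-chlorophenyl member's reaction energy from the oxazol-2-yl member's gives the energy of a formal exchange: the oxazol-2-yl member's reaction forwards, the 4-chlorophenyl member's backwards.

On going from B3LYP/def2-SVP to B3LYP-D3(BJ)/def2-SVP the reaction energy of the 4-chlorophenyl member shifts by +1.6 kcal/mol, the one of the oxazol-2-yl member by +1.3 kcal/mol; that takes the difference from +2.5 kcal/mol to +2.2 kcal/mol: a change of 0.3 kcal/mol.

For this class the count runs over 98 pairs, which draw on 80 reactions: a reaction energy shifts by 2.1 kcal/mol in the median, a difference by 0.3 kcal/mol (sizes only); eight in ten differences change by 0.5 kcal/mol at most; ranking is possible at B3LYP/def2-SVP for 48 pairs: at B3LYP-D3(BJ)/def2-SVP the ranking comes out the same in 45, opposite in none, too close to call in 3; this pair was itself counted for the class.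

If a pair is a new one of this class, take the difference as it stands at B3LYP/def2-SVP and use that value at B3LYP-D3(BJ)/def2-SVP: eight pairs out of ten stay within 0.5 kcal/mol; in 45 of the 48 ranked pairs the lower member stays the same; one reaction energy alone shifts by 2.1 kcal/mol in the median, at least double the 0.3 kcal/mol of a difference; what is measured is the change of level, not the error of either level.

The rule, applied to this pair, misses by 0.3 kcal/mol, within the 0.5 kcal/mol allowed; and the 4-chlorophenyl member keeps the lower reaction energy from B3LYP/def2-SVP to B3LYP-D3(BJ)/def2-SVP.

How often such an estimate holds was counted on some computed cases of the class; for further cases it may hold less often.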